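Which groups sit on the reacting atoms, and which atoms are those? The step under study is `C[C:1](=O)[N:9](C)/[C:3](C)=[N:2]/c1ccc(Cl)cc1>>C[C:1](=O)[N:2](c1ccc(Cl)cc1)/[C:3](C)=[N:9]/C`. As drawn, from left to right, this step is a 1,3-shift of an acyl group between the two nitrogens of an amidine.

What does the reactant carry at its two nitrogens? N9 holds three single bonds: one to C1 of the acetyl group, one to a methyl group and one to C3. C3 bears a methyl group of its own and a double bond to N2. N2 bears a phenyl ring with a chlorine para to that nitrogen.

What does the product carry at the same atoms? N2 now holds three single bonds: to C1 of the acetyl group, to the chlorinated ring and to C3. N9 has a double bond to C3 and a single bond to its methyl group.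

How do the reacting atoms connect? N2 and N9 are both bonded to C3, and so stand two bonds apart. C1 is a carbonyl carbon with a methyl group. In each structure it caps an open chain of four atoms, which is C1, N9, C3, N2 on the left and C1, N2, C3, N9 on the right.

Which bonds change? C1-N2 forms and C1-N9 breaks. N9-C3 rises to a double bond. C3-N2 drops to a single bond. Both structures are neutral, and they are isomers.

Barriers are heights above the reactant at its lowest located minimum; no structure was relaxed in a solvent model: each such model acts on the gas-phase geometries as they are; the level is B3LYP-D3(BJ)/def2-SVP throughout, and the kind of energy is electronic.

This step's barrier is 31.7 kcal/mol in the gas phase and 29.7 kcal/mol in a conductor-like polarizable continuum model of toluene, a shift of -2.0 kcal/mol with the change of medium.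

With 86 steps of this class counted, the median of the shifts is -1.1 kcal/mol, and -2.0 kcal/mol to -0.4 kcal/mol is the span of eight in ten; this step is one of the counted; it lies at the lower edge of that span.

Turning to a further step of this class, the barrier in the conductor-like model of toluene is estimated as the one in the gas phase less 1.1 kcal/mol; that estimate has a margin of 0.9 kcal/mol, the span's greatest distance from the median; the margin takes up the spread of the shift: how near a continuum model comes to a real solvent is another matter; at 0.9 kcal/mol the margin is over half of the median's 1.1 kcal/mol: the rule says which way the barrier shifts rather than how far.

This step's barrier by the rule is 31.7 kcal/mol less 1.1 kcal/mol, which is 30.6 kcal/mol; the calculation in the conductor-like model of toluene gives 29.7 kcal/mol, so that 0.9 kcal/mol lies between the two, inside the margin; with nothing taken off the gap would be 2.0 kcal/mol.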